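Note to self: one swap, two reactions. The ethyl member as drawn: `CC[C:7]([CH:4]=[CH2:8])=[CH2:6].O=C[C:3](F)=[CH2:9]>>CC[C:7]1=[CH:4][CH2:8][C@@:3](F)(C=O)[CH2:9][CH2:6]1`. The diene `CC[C:7]([CH:4]=[CH2:8])=[CH2:6]` has its ethyl group on C7, and C7 sits between C6 and C4, with C8 at the far end of the diene. The dienophile `O=C[C:3](F)=[CH2:9]` has fluorine and the formyl group on C3, while C9 is a bare methylene end. C8-C3 and C6-C9 are the two new bonds. The acetoxy member keeps all of this and swaps only the diene, to `CC(=O)O[C:7]([CH:4]=[CH2:8])=[CH2:6]`: the group on C7 is now attached through an oxygen. C7 gains no new bond of its own, but it stands next to C6, which does.

The forecaster reasoned that the comparison would come down to what the group on C7 does to the diene. It thought the ethyl group would be a weak donor and would raise the diene's occupied frontier level slightly. The forecaster expected the ester oxygen to donate its lone pair into the diene, and it reasoned that the acyl group would dampen that donation. The forecaster judged that the donation should still dominate with a dienophile this electron-poor. It argued that an oxygen lone pair would deliver a narrower orbital gap and more charge-transfer stabilization than a saturated chain. The forecaster concluded that the acetoxy diene would have the lower barrier, and it guessed a size for the gap.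

Unless something else is named, an energy here is an electronic energy at ωB97M-V/def2-TZVP on geometries from B3LYP-D3(BJ)/def2-SVP in the gas phase and a barrier is counted from the separated molecules. The members are compared by their exo transition states, and the endo ones are left out. The blind forecast that the acetoxy member would have the lower barrier holds: the barrier in electronic energy above the separated molecules at ωB97M-V/def2-TZVP//B3LYP-D3(BJ)/def2-SVP in the gas phase for the acetoxy member, 16.1 kcal/mol, is lower than that for the ethyl member, 17.2 kcal/mol. Put as one number for the swap, the barrier in electronic energy above the separated molecules at ωB97M-V/def2-TZVP//B3LYP-D3(BJ)/def2-SVP in the gas phase of the acetoxy member lies 1.1 kcal/mol below that of the ethyl member. As for the size of that gap, the blind forecast of 1.5 kcal/mol for the gap by which the acetoxy member would lie below the other, both barriers taken in electronic energy above the separated molecules at ωB97M-V/def2-TZVP//B3LYP-D3(BJ)/def2-SVP in the gas phase, came out 0.4 kcal/mol too large, which counts as a hit.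

Now the transition states themselves. Charges are IAO charges and bond orders are Wiberg bond orders in the IAO basis, at B3LYP-D3(BJ)/def2-SVP. The swapped group sits next to C6, and the bond to ask about there is C6-C9, with C8-C3 as its partner at the other end of the diene. Setting the two against each other in each member, at the transition state of the ethyl member, C8-C3 is less advanced than C6-C9, and C6-C9 is further along than C8-C3 at the transition state of the acetoxy member. On the position along the path, the transition state is early in both members. The two charges to set side by side at the atom next to the swap are -0.25 e on C6 at the transition state of the ethyl member and -0.27 e on C6 at the transition state of the acetoxy member. Beyond C6, the two members are about the same in the mean share of their change in bond order that the two forming bonds have made, the charge on C8, the charge on C3, the charge on C9 and the synchronicity, all at the transition state.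

Where the step ends: the reaction energy in electronic energy between the separate, relaxed molecules of the two sides at ωB97M-V/def2-TZVP//B3LYP-D3(BJ)/def2-SVP in the gas phase for the ethyl member, -50.3 kcal/mol, and that for the acetoxy member, -50.1 kcal/mol, are about the same. One last comparison of the two barriers: the barrier in electronic energy above the separated molecules at B3LYP-D3(BJ)/def2-SVP in the gas phase for the ethyl member, 9.5 kcal/mol, and that for the acetoxy member, 8.5 kcal/mol, are about the same.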